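In `CC(C)O[C:1]([CH-:4][N+:9]#[C:10]C)=[C:3](C)[CH3:2]>>CC(C)O/[C:1](=[CH:4]/[N:9]=[CH:10]/C)[C:3](C)=[CH2:2]` the bonds to make and to break are named by the labels C2 and C10 and by H2, an unlabelled hydrogen that starts on C2. The step drawn here, read from left to right, is a [1,6] shift of hydrogen from a methyl group, cis to the dipole on the far carbon of the vinyl group, to the nitrile carbon of a C-vinyl nitrile ylide, giving a 2-azatriene. H2-C10 forms and H2-C2 breaks. C2 is a methyl carbon in the reactant and a methylene end in the product. C10 bears no hydrogen in the reactant and bears the former H2 in the product, beside the methyl group that sits on it on both sides. The reactant `C[C:10]#[N+:9][CH-:4][C:1](OC(C)C)=[C:3](C)[CH3:2]` carries two formal charges, minus on C4 and plus on N9, and N9 is triply bonded to C10. C1 bears an isopropoxy group and is doubly bonded to C3, which holds a further methyl group beside C2. The product `[CH2:2]=[C:3](C)/[C:1](=[CH:4]\[N:9]=[CH:10]\C)OC(C)C` carries no formal charge. C2-C3 rises to a double bond, C3-C1 drops to a single bond, and C1-C4 rises to a double bond. The triple bond between N9 and C10 becomes a double bond. The three double bonds of the product alternate with single bonds along the chain from C2 through C3, C1, C4 and N9 to C10. As drawn, the isopropoxy oxygen and N9 stand trans across the double bond between C1 and C4, and C4 and the methyl group on C10 stand trans across the double bond at N9. Everything here is at B3LYP-D3(BJ)/def2-SVP in the gas phase, the geometries and harmonic frequencies too; throughout this class one molecule becomes another; both reaction energies are differences between the reactant and the product, each at its lowest located minimum, product side less reactant side; each species counts as an ideal gas at 1 atm, 298.15 K; what is called the entropy term is minus the temperature times the change of entropy: plus where entropy is lost, minus where it is gained. The electronic reaction energy of this step, -23.2 kcal/mol, becomes -21.6 kcal/mol in free energy: the correction amounts to +1.6 kcal/mol. As many molecules come out as went in, so free motion is neither won nor lost to speak of: the entropy term alone comes to +0.9 kcal/mol; zero-point energy and thermal enthalpy make up the other +0.7 kcal/mol of the correction. Leaving the class aside and counting all 17,607 computed steps in which one molecule becomes another, none larger than 26 non-hydrogen atoms, the corrections have their median at +0.1 kcal/mol; -1.6 kcal/mol to +3.1 kcal/mol holds four in five; for any such step of a class not counted here the rule by the count of molecules lets the electronic reaction energy stand as the estimate; margin 3.0 kcal/mol. Within the class, over 166 counted steps, the correction has its median at +2.2 kcal/mol; +1.3 kcal/mol to +3.2 kcal/mol holds four of five; this step's own correction lies inside that range. Knowing the class sharpens the estimate: add 2.2 kcal/mol to the electronic reaction energy of a further step to reach the one in free energy, margin 1.0 kcal/mol, which is that range's greatest distance from the median and holds at least four in five of the counted corrections; such a margin covers the correction alone and says nothing of how accurate either reaction energy is. On this step the rule by the count of molecules adds nothing: -23.2 kcal/mol against -21.6 kcal/mol computed, 1.6 kcal/mol apart, inside the count's margin of 3.0 kcal/mol. With the class's median instead, -23.2 kcal/mol plus 2.2 kcal/mol makes -21.0 kcal/mol, 0.6 kcal/mol away from the computed -21.6 kcal/mol, inside the class's margin of 1.0 kcal/mol; of the two the class's rule lands nearer.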